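How far along its path does the saddle point of the step `[F:5][C:2][F:6].CC(C)(C)[C:4]#[C:8]c1ccccc1>>CC(C)(C)[C:4]1=[C:8](c2ccccc2)[C@@:2]1([F:5])[F:6]` lie, and how does that place stand among the steps of its class?

The bonds to be made are C2-C4 and C2-C8, both from the carbene carbon C2 to the two carbons of the triple bond. As drawn, from left to right, this step is an addition of a singlet carbene to an alkyne (a cyclopropene forms).

The left-hand side holds two separate molecules. `[F:5][C:2][F:6]` is difluorocarbene: C2 carries F5 and F6 and is bonded to nothing else, so it has two neighbours. `CC(C)(C)[C:4]#[C:8]c1ccccc1` is an alkyne with a triple bond between C4 and C8 and one substituent on each end. C4 carries a tert-butyl group, whose central carbon holds three methyl groups. C8 carries a phenyl group, a six-membered carbon ring bonded through one of its ring carbons. Neither C4 nor C8 carries a hydrogen. The two ends of the triple bond thus bear different groups, and C2-C4 and C2-C8 are two different bonds: the one goes to the carbon with the tert-butyl group, the other to the carbon with the phenyl group.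

On the right stands `CC(C)(C)[C:4]1=[C:8](c2ccccc2)[C:2]1([F:5])[F:6]`, a single molecule with a three-membered ring of C2, C4 and C8. The two new bonds close that ring. C4-C8 is drawn there as a double bond, where the alkyne has a triple bond. No bond is drawn as broken in this step: every atom of both reactants stands in the product, and F5 and F6 are still on C2. Counting neighbours over the whole step, C2 goes from two to four, namely C4, C8, F5 and F6, while C4 and C8 each go from two to three. The tert-butyl group and the phenyl group stand outside the three-membered ring, each on one carbon of the ring's double bond, and C2, the third ring atom, carries the two fluorine atoms. At the reacting atoms, then, the step bears two fluorine atoms on C2, a tert-butyl group on C4 and a phenyl group on C8.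

At B3LYP-D3(BJ)/def2-SVP in the gas phase: electronic energies, counted from the complex of the two partners; a bond's progress is the share made of its change in Wiberg bond order between the path's two ends. 4.4 kcal/mol is the barrier, -52.6 kcal/mol the reaction energy. At the saddle point C2-C4 measures 2.09 Å (bond order 0.32) and C2-C8 measures 2.52 Å (bond order 0.21). The 45 steps of its class, computed alike, have a median of 26% for how far the two forming bonds have come at the saddle point, and eight of ten lie between 18% and 31%; here it is 25% on the mean: this step lies inside that span. These steps split at their median reaction energy, -66.8 kcal/mol: the more downhill half has its saddle points at a median of 26%, the other half at 24%: 2 points apart, the more downhill half the further along, but step by step the tie runs the other way (a correlation of +0.56 between reaction energy and progress): in this class the two halves do not part clearly; this step is of the less downhill half. Three classes, computed alike and ordered by their median reaction energies, each with that median and, behind it, the median of how far the bonds have come at its saddle points: this step's own class, 45 steps: -66.8 kcal/mol, 26%; 68 steps of the kind a [2+2] cycloaddition of two ketenes to a cyclobutane-1,3-dione: -27.8 kcal/mol, 39%; 73 steps of the kind a 1,5-shift of an acyl group between the two oxygens of an enol ester of a 1,3-dicarbonyl compound: +0.3 kcal/mol, 50%. In this step's class the bonds have come within 8 points of the class's median in eight of ten or more of the steps: so much to allow for on a next step of the class.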